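Begin with the bonds that have to be made and broken, and read them off the reaction as you see it drawn: `[H]/N=[N:1]\[C:4](=O)[O:3][CH3:6]>>[H]/N=[N:1]/[CH3:6].O=[C:4]=[O:3]`. A class here gathers steps in which the same bonds change; in this step a carbon-nitrogen bond forms, a carbon-nitrogen bond breaks, a carbon-oxygen bond breaks and a carbon-oxygen single bond becomes a double bond; its fellow members are steps that start from one molecule, from two public data sets, recomputed here. Membership goes by the changing bonds and by which of them share an atom, not by what else the molecule bears; the largest member has 10 non-hydrogen atoms. What are you looking at on the left? It is a single open-chain molecule built on a nitrogen-nitrogen double bond. The outer nitrogen carries one hydrogen, and N1 carries the carbonyl carbon C4, drawn on the same side of that double bond as the hydrogen. C4 bears the carbonyl oxygen and O3, and O3 bears the methyl carbon C6 with its three hydrogens. Which labelled bonds take part? C6-N1 forms, while C6-O3 and C4-N1 break. C4-O3 rises to a double bond. At the saddle point the reacting atoms N1, C4, O3 and C6 form a ring of four atoms. What do you have on the right? You have two molecules now. One is carbon dioxide, where C4 bears O3 and the former carbonyl oxygen by double bonds. In the other, N1 bears the methyl group, drawn on the opposite side of the nitrogen-nitrogen double bond from the hydrogen. Geometries from B3LYP-D3(BJ)/def2-SVP; on them electronic energies in the gas phase, barriers from the minimum at the reactant end of the path. At B3LYP/def2-SVP this step's barrier is 49.7 kcal/mol, at B3LYP-D3(BJ)/def2-SVP 49.1 kcal/mol: a move by -0.6 kcal/mol. Among the 128 steps of its class computed alike the median move is -0.9 kcal/mol; between -2.0 kcal/mol and -0.4 kcal/mol lie eight of ten: this step lies inside that span. Here the allowance outweighs the class's median move, -0.9 kcal/mol; take the barrier at B3LYP/def2-SVP of a next step computed alike and add the median of its class; the barrier at B3LYP-D3(BJ)/def2-SVP should lie within 1.1 kcal/mol of that: eight of ten or more of the counted steps lay inside. With nothing added this step's barriers at B3LYP/def2-SVP and at B3LYP-D3(BJ)/def2-SVP lie 0.6 kcal/mol apart; once the median is added the distance is 0.3 kcal/mol (the sum: 48.8 kcal/mol): within the allowance. This step belongs to the 128 steps counted.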